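The lactam ring with the methyl on its nitrogen, the piperidine joined to that ring through a methylene carbon, and the tert-butyl groups on the pyridine rings all stay the same on both sides of this step. Here it is: `CN1C(=O)[C@@H](CN2CCCCC2)C[C@H]1c1ccc[c:4]([I:3])c1.[Cu:2]<-1(<-[n]2c(-c3cc(C(C)(C)C)cc[n]31)cc(cc2)C(C)(C)C)[N:1]1CCCC1=O>>[Cu:2]<-1(<-[n]2ccc(cc2-c2cc(C(C)(C)C)cc[n]12)C(C)(C)C)([I:3])([N:1]1CCCC1=O)[c:4]1cccc(c1)[C@@H]1C[C@@H](C(=O)N1C)CN1CCCCC1`

The step is an oxidative addition of an aryl halide to a neutral copper complex. At the start Cu2 bears di-tert-butylbipyridine and a deprotonated pyrrolidinone. The neural network potential OrbMol v2 gave the energies and coordinates. On the partner, I3 sits on C4 of the aryl ring, and the lactam ring is attached at the carbon meta to C4. At the start the two molecules form a single complex, and the aryl halide is not yet bound to Cu2 at the start, and its approach is part of the climb. As the drawing has it, Cu2-C4 and Cu2-I3 form while C4-I3 breaks. At the end of the step, Cu2 holds C4, I3, N1 and both pyridine nitrogens.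

The forecaster was given the drawing, the kind of step, the method and a note on the starting form, but no number. The forecaster began with an electron-rich, three-coordinate copper, whose neutral bipyridine and anionic amidate nitrogen N1 both pushed density onto the metal, and it judged Cu2 a reasonable donor into the antibonding orbital of C4-I3. It still held that copper resists being oxidised, and it therefore called the step costly and uphill. The remote alkyl substituent on the aryl ring, and the lactam and piperidine groups far from the reacting centre, it took mainly as sources of dispersion contact in the starting minimum, which would add a little to the barrier counted from there. The forecaster counted the weak carbon-iodine bond and the soft, polarisable iodide in favour of a concerted three-centre saddle point, though it judged that the gas phase offered no stabilisation for its polarised charge. For the product it pictured a crowded five-coordinate copper whose new Cu2-C4 and Cu2-I3 bonds only partly repaid the lost carbon-iodine bond and the strain on the oxidised metal. It reasoned that an uphill step pointed to a late saddle point, with Cu2-C4 all but formed and C4-I3 stretched well beyond its normal length.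

Take the energies first. OrbMol v2 aims to copy ωB97M-V/def2-TZVPD, and a small network taught at this level on like steps corrected the electronic energies. Zero-point energy is left out of the electronic energies, and all three points were computed with paired spins, as a singlet. Gas-phase electronic energy is meant, measured from the starting form. The climb ends at a saddle point 22.5 kcal/mol above the start. The barrier starts from one arrangement and conformer of the partners, and a lower one may exist. The forecast of 27.0 kcal/mol for the barrier turned out 4.5 kcal/mol too high. The second minimum sits 20.6 kcal/mol above the first, which leaves a return barrier of 1.9 kcal/mol. The guess for the end minus the start, 12.0 kcal/mol, ended up 8.6 kcal/mol too low. In one direction, forward or back, the barrier lies near the error of the method.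

Now look at the atoms around the metal. At the transition state C4-I3 comes to 2.50 Å; it is 2.09 Å in the reactant form and 3.02 Å in the product form. On C4-I3 in the transition structure the forecaster named 2.42 Å, which is 0.08 Å too short. Cu2-C4 passes from 2.01 Å in the transition state to 1.90 Å in the product form. The forecast of 1.99 Å for Cu2-C4 in the transition state ended up 0.02 Å too short. Cu2-I3 is 2.52 Å at the saddle and 2.51 Å in the product form. Cu2-N1 moves from 1.98 Å in the transition state to 1.90 Å in the product form, and at the saddle point the angle C4-Cu2-I3 is 66°, in the product form 85°.

One word of care before you carry this step into the catalytic cycle. Only this step of the cycle was calculated.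

At the end of this step one nitrogen of the chelating ligand is held only loosely by copper.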